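Begin at the reactant end of the path, before any bond has started to change. The reaction as drawn is `C1CO[B:9]([CH2:7][C:4]#[CH:6])O1.CCOC[CH:5]=[O:8]>>CCOC[C@H:5]([CH:6]=[C:4]=[CH2:7])[O:8][B:9]1OCCO1`. As drawn, from left to right, this step is a propargylboration of an aldehyde, in which the far end of the triple bond takes the carbonyl carbon over a ring of six.

On the left, B9 is a member of a five-membered ring, with two oxygen atoms as its neighbours and two carbons closing the ring. Its third substituent is the methylene carbon C7, which is joined to C4. C4 and C6 share the triple bond, and C6 carries one hydrogen. In the aldehyde, C5 is double-bonded to O8 and carries one hydrogen and the ethoxymethyl group.

On the right, C5 has single bonds to O8 and to C6, and O8 is bonded to B9. C4 stands in the middle of the chain C6, C4, C7, with a double bond to each neighbour. Two bonds form, C6-C5 and B9-O8, and one breaks, C7-B9. What the drawings leave open is the height of the climb, the place of the transition state and the order in which these bonds change.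

Numbers need a convention. Unless something else is named, an energy here is an electronic energy at B3LYP-D3(BJ)/def2-SVP in the gas phase and a barrier is counted from the complex of the two partners. By bond order is meant the Wiberg bond order in the IAO basis.

The atoms to watch are C5, C6, O8, B9 and C7. In the calculation, the point at 24% of the stretch of the path in which the bonds change has an electronic energy at B3LYP-D3(BJ)/def2-SVP in the gas phase of 6.1 kcal/mol above the complex of the two partners, with 2.81 Å for C6-C5 (bond order 0.05), 1.84 Å for B9-O8 (0.39), 1.62 Å for C7-B9 (0.87).

How high is the saddle point? The climb comes out as a 9.2 kcal/mol barrier at B3LYP-D3(BJ)/def2-SVP in the gas phase, in electronic energy, above the complex of the two partners. Beside it stands an 11.4 kcal/mol barrier at ωB97M-V/def2-TZVP//B3LYP-D3(BJ)/def2-SVP in the gas phase, in electronic energy, above the complex of the two partners.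

Where on the stretch does this saddle point lie? The transition state comes at 57% of the stretch of the path in which the bonds change.

Is the transition state early or late by the bond orders? Early or late is judged here by the bond orders: on average the three forming and breaking bonds have come 39% of their way at the transition state (early under 40%, late over 60%), which makes it early; the place on the way, in per cent of the stretch, is a second measure.

Which bond stands furthest along at the transition state? B9-O8 is further along than C6-C5 at the transition state, and B9-O8 is further along than C7-B9 at the transition state.

Do the bonds change together or one after the other? Along the path B9-O8 changes before C7-B9. In figures, B9-O8 is half changed at 42% of the stretch of the path in which the bonds change, and C7-B9 is half changed at 70% of that stretch. For the new carbon-carbon bond, C6-C5 is half changed at 65% of that stretch. Along the path the bonds change in one stage.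

The atoms to return to, past the saddle point, are C5, C6, O8, B9 and C7. On the computed path, the point at 99% of the stretch of the path in which the bonds change has an electronic energy at B3LYP-D3(BJ)/def2-SVP in the gas phase of 20.7 kcal/mol below the complex of the two partners, with 1.53 Å for C6-C5 (bond order 0.94), 1.37 Å for B9-O8 (1.09), 2.42 Å for C7-B9 (0.10).

The path goes on beyond the point at 99% of that stretch: the energy there is still 16.1 kcal/mol above the minimum at the product end of the path. The calculation gives a -36.8 kcal/mol reaction energy at B3LYP-D3(BJ)/def2-SVP in the gas phase, in electronic energy, between the minima at the two ends of the path.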